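Reading the drawing for what sits at the reacting atoms, reactant on the left, product on the right: `CC(N)([C:9](N)=[O:7])[CH2:4][OH:2]>>CC(N)([CH:9](N)[OH:7])[CH:4]=[O:2]`. The bonds that change in this step: a carbon-hydrogen bond forms, a hydrogen-oxygen bond forms, a carbon-hydrogen bond breaks, a hydrogen-oxygen bond breaks, a carbon-oxygen single bond becomes a double bond and a carbon-oxygen double bond becomes a single bond; the members of its class, steps that start from one molecule, drawn from two public data sets and recomputed here, share this pattern. The sorting looks at the changing bonds and at which of them share an atom, at nothing beyond in the molecule; the members hold up to 10 non-hydrogen atoms. The reactant is one molecule built round a quaternary carbon that carries a methyl group, an amino group and two arms. One arm is a hydroxymethyl group: C4 bears two hydrogens, H4 among them, and the hydroxyl oxygen O2, which holds H2. The other arm is a primary amide: C9 bears its own amino group and the carbonyl oxygen O7. C4 and C9 share no bond; the quaternary carbon stands between them. H4 and H2 both start on the alcohol arm and end on the amide arm. C4-H4 breaks and C9-H4 forms, which puts H4 on the amide carbon. O2-H2 breaks and O7-H2 forms, which puts H2 on the amide oxygen. C4-O2 rises to a double bond, and C9-O7 drops to a single bond. At the saddle point, the reacting atoms C4, H4, C9, O7, H2 and O2 form a ring of six atoms. New in the product: an aldehyde group at C4, and at C9 a carbon bearing an amino group, a hydroxyl group and H4. The two barriers told here count from the minimum at the reactant end of the path; in this class one molecule passes through the saddle point; all at B3LYP-D3(BJ)/def2-SVP in the gas phase, the geometries and harmonic frequencies too. The zero-point energy is the vibrational energy left at absolute zero; the saddle point's share less the starting point's is added to the electronic barrier. With zero-point energy the barrier of this step reads 60.9 kcal/mol, in electronic energy 65.4 kcal/mol: they differ by the correction, -4.5 kcal/mol. 76 steps counted for the class: a median correction of -4.2 kcal/mol, four in five between -5.1 kcal/mol and -3.3 kcal/mol; this step's correction lies inside that range. The rule to carry over: electronic barrier less 4.2 kcal/mol gives the barrier with zero-point energy, within 0.9 kcal/mol for at least four in five counted steps. For this step the median correction gives 61.2 kcal/mol, the computed barrier 60.9 kcal/mol: a gap of 0.3 kcal/mol, inside the margin.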